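How does this four-membered ring come open, and how high does the path climb on the way?

Let us read the drawing first and list which groups sit on the reacting atoms: `CO[C:1]1=[CH:3][C@H:9](N(C)C(C)=O)[C:8]1=O>>CO[C:1](/[CH:3]=[CH:9]/N(C)C(C)=O)=[C:8]=O`. The molecule on the left has a four-membered ring, and all four ring atoms are carbons. C1 carries a methoxy group and is joined by a double bond to C3, which carries one hydrogen. C9 carries one hydrogen and an amide nitrogen, and that nitrogen also bears a methyl group and an acetyl group. C8 is the carbonyl carbon of the ring, and it is joined to both C1 and C9.

Now compare the right-hand side, where the ring is gone. C8-C9 breaks. C1-C3 drops to a single bond. C3-C9 rises to a double bond, and C8-C1 rises to a double bond as well. C8 is now drawn with double bonds to both C1 and its oxygen, and the methoxy group stays on C1. The nitrogen stays on C9, at the far end of an open chain.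

The step drawn here, read from left to right, is an electrocyclic ring opening of a cyclobutenone to a vinylketene.

What might someone expect from these structures alone? One would expect a single concerted motion, with one saddle point and no intermediate on the way. The forecaster reasoned from the opening of a plain cyclobutenone. It expected the nitrogen on C9 to bring the barrier down from there, since a donor on that carbon should stabilise the charge separation in the breaking bond. The forecaster judged that one single bond would be traded for pi bonding in a balanced way. A transition state in the centre of the path would then be expected.

Let us walk along the path and see. We need two conventions for that. For the energies, barriers are counted from the minimum at the reactant end of the path; unless something else is named they are given in electronic energy, in the gas phase, at B3LYP-D3(BJ)/def2-SVP. For the bonds, the charges are IAO charges and the bond orders are of Wiberg's kind, in the IAO basis.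

How many stages does the path have? The blind forecast that the path would run in one stage holds: the path has a single stage.

That gives us one climb and one top to follow. The bond to watch is C8-C9, which joins the carbonyl carbon to the carbon bearing the nitrogen. Here is where the atoms stand near the start of the stretch that matters. 4% into the stretch of the path in which the bonds change, the electronic energy at B3LYP-D3(BJ)/def2-SVP in the gas phase stands at 6.9 kcal/mol above the minimum at the reactant end of the path; C8-C9 is 1.65 Å long (bond order 0.83).

Where along the path is the top of the climb? The transition state lies at 60% of the stretch of the path in which the bonds change. Now set beside that position the place where the breaking bond reaches its midpoint. C8-C9 is half changed at 54% of that stretch. On the place of the saddle point, the blind forecast that the transition state would be central does not hold: judged by how far the bond changes have come, the transition state is late.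

How high is that top? In the calculation the climb comes out as a barrier in electronic energy above the minimum at the reactant end of the path at B3LYP-D3(BJ)/def2-SVP in the gas phase that comes to 22.7 kcal/mol. Beside it stands a barrier in electronic energy above the minimum at the reactant end of the path at ωB97M-V/def2-TZVP//B3LYP-D3(BJ)/def2-SVP in the gas phase that comes to 27.1 kcal/mol. The blind forecast of 24.0 kcal/mol for the barrier in electronic energy above the minimum at the reactant end of the path at B3LYP-D3(BJ)/def2-SVP in the gas phase was 1.3 kcal/mol too high, which counts as a hit.

Now go over to the far side of the saddle point and keep your eye on the same ring bond. 97% into the stretch of the path in which the bonds change, the electronic energy at B3LYP-D3(BJ)/def2-SVP in the gas phase stands at 15.2 kcal/mol above the minimum at the reactant end of the path; C8-C9 is 2.57 Å long (bond order 0.10).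

Remember, the point at 97% of that stretch is not the path's end: its energy stands 8.8 kcal/mol above the minimum at the product end of the path. The step carries a 6.4 kcal/mol reaction energy in electronic energy between the minima at the two ends of the path at B3LYP-D3(BJ)/def2-SVP in the gas phase.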